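`C[Si](C)(C)C[CH2:9][CH2:1][S@:6](C)=[O:5]>>C[S:6][OH:5].C[Si](C)(C)C[CH:9]=[CH2:1]`

`C[S@@:6](=[O:5])[CH2:1][CH2:9]C=O>>C[S:6][OH:5].O=C[CH:9]=[CH2:1]`

As drawn, from left to right, either reaction is a sulfoxide syn elimination.

The single change in constitution between the two structures is the group on C9: in the (trimethylsilyl)methyl member it is a methylene carbon joined to a silicon atom that bears three methyl groups, and in the formyl member it is an aldehyde carbon with its oxygen and its own hydrogen. Everything else in the reacting part is drawn alike, except for the configuration at S6, which is opposite in the two drawings and does not affect the barriers. Each reactant is a methyl sulfoxide in which S6 bears a methyl group, the oxygen O5 and the methylene carbon C1. C1 is joined to C9, which carries the hydrogen H9 as well as the changed group. For both members, the drawing has the H9-C9 bond break, the H9-O5 bond form and the C1-S6 bond break, while C9-C1 rises to a double bond and S6-O5 drops to a single bond. The changed group is attached directly to C9, an atom that gives up one bond and stays bonded to that group in the product. Each reaction yields two molecules. One is common to both members: a sulfenic acid in which S6 keeps its methyl group and O5 now carries the former H9. The other is an alkene, allyltrimethylsilane from the (trimethylsilyl)methyl member and acrolein from the formyl member.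

The two barriers have one kind of zero: the reactant at its lowest located minimum; which barrier is the lower is said only for gaps over 1.0 kcal/mol; the energies in both media rest on the geometries optimised in the gas phase; every barrier below is an electronic energy at B3LYP-D3(BJ)/def2-SVP. In the gas phase one finds a barrier of 25.0 kcal/mol for the (trimethylsilyl)methyl member and of 13.7 kcal/mol for the formyl member, a gap of 11.3 kcal/mol with the formyl member as the lower. In a conductor-like polarizable continuum model of toluene, the (trimethylsilyl)methyl member has a barrier of 26.1 kcal/mol and the formyl member one of 14.7 kcal/mol; the formyl member's is the lower by 11.4 kcal/mol. Between the gas phase and the conductor-like model of toluene the two barriers move by +1.1 kcal/mol (the (trimethylsilyl)methyl member) and +1.0 kcal/mol (the formyl member); the gap between the two, counted as the formyl member's barrier less the (trimethylsilyl)methyl member's, changes from -11.3 kcal/mol to -11.4 kcal/mol, by 0.1 kcal/mol. Among 74 counted pairs that 69 reactions of the class form, the sizes of the moves have these medians: 1.0 kcal/mol for a barrier, 0.3 kcal/mol for a gap; for eight of ten gaps the move is 0.8 kcal/mol or less; of the 59 pairs whose gap is called in the gas phase, the order is kept in the conductor-like model of toluene by 54, turned round by none and too close to call for 5; the count holds this pair too. Where a further pair of the class comes in, the gap in the conductor-like model of toluene is usually found within 0.8 kcal/mol of the gap in the gas phase; the barriers themselves move at least twice as far: 1.0 kcal/mol in the median against 0.3 kcal/mol; none of these numbers says how accurate the continuum model is. This pair's own move of the gap, 0.1 kcal/mol, lies within the 0.8 kcal/mol of eight in ten; the formyl member has the lower barrier in the gas phase and in the conductor-like model of toluene alike: the order holds.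

How often such an estimate holds was counted on some computed cases of the class; for further cases it may hold less often.

A basis as small as def2-SVP describes oxidised sulfur poorly. Outside that comparison, on the same geometries, the more reliable ωB97M-V/def2-TZVP gives gas-phase barriers of 35.4 kcal/mol for the (trimethylsilyl)methyl member and 22.2 kcal/mol for the formyl member.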